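`N#C[c:2]1[cH:7][cH:4]o[cH:9]1.COC[C:3](C)=[S:5]`

Start with the furan ring. C9 and C4 both sit next to the ring oxygen, and each carries a hydrogen. The cyano group stands on C2, which is bonded to C9, and C7 lies between C2 and C4. In the other molecule, C3 carries a methyl group and a methoxymethyl group and is double-bonded to S5. The reaction as drawn is `N#C[c:2]1[cH:7][cH:4]o[cH:9]1.COC[C:3](C)=[S:5]>>COC[C@:3]1(C)[C@H:9]2O[C@H:4]([CH:7]=[C:2]2C#N)[S:5]1`. The step drawn here, read from left to right, is a hetero-Diels-Alder reaction of a diene with a thiocarbonyl compound.

The new bonds are C9-C3 and C4-S5. C3-S5 drops to a single bond, and so do C9-C2 and C7-C4, while C2-C7 rises to a double bond. The ring oxygen stays in place between C9 and C4.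

The saddle point and the minima on both sides were optimised with B3LYP-D3(BJ)/def2-SVP, and at the saddle point the reacting atoms form a ring of six atoms, in an endo arrangement. Every other level below is a single point on those structures. How high is the barrier for this pair, and what energy does the step release? How far do those numbers differ from level to level?

Unless something else is named, barriers are counted from the separated molecules and given in electronic energy, in the gas phase, at B3LYP-D3(BJ)/def2-SVP. In the calculation, the step has a barrier that comes to 3.6 kcal/mol in electronic energy above the separated molecules at B3LYP-D3(BJ)/def2-SVP in the gas phase. Beside it stands a reaction energy of -14.0 kcal/mol in electronic energy between the separate, relaxed molecules of the two sides at B3LYP-D3(BJ)/def2-SVP in the gas phase.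

Next come two levels that share one basis set. The first of them has a barrier that comes to 15.3 kcal/mol in electronic energy above the separated molecules at B3LYP/6-31G(d)//B3LYP-D3(BJ)/def2-SVP in the gas phase. With it comes a reaction energy of -3.1 kcal/mol in electronic energy between the separate, relaxed molecules of the two sides at B3LYP/6-31G(d)//B3LYP-D3(BJ)/def2-SVP in the gas phase. With B3LYP-D3(BJ)/def2-SVP as the reference, B3LYP/6-31G(d)//B3LYP-D3(BJ)/def2-SVP gives a barrier, counted from the separated molecules, that is 11.7 kcal/mol higher, in electronic energy in the gas phase.

The second of the pair has a barrier that comes to 3.7 kcal/mol in electronic energy above the separated molecules at B3LYP-D3(BJ)/6-31G(d)//B3LYP-D3(BJ)/def2-SVP in the gas phase. Its counterpart for the whole step is a reaction energy of -14.7 kcal/mol in electronic energy between the separate, relaxed molecules of the two sides at B3LYP-D3(BJ)/6-31G(d)//B3LYP-D3(BJ)/def2-SVP in the gas phase. With B3LYP-D3(BJ)/def2-SVP as the reference, B3LYP-D3(BJ)/6-31G(d)//B3LYP-D3(BJ)/def2-SVP moves the barrier, counted from the separated molecules, by no more than 0.1 kcal/mol, in electronic energy in the gas phase: the two values count as about the same.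

The next level keeps the functional of the optimisation and changes the basis set. For the same furan and sulfur partner, the calculation gives a barrier that comes to 8.7 kcal/mol in electronic energy above the separated molecules at B3LYP-D3(BJ)/def2-TZVP//B3LYP-D3(BJ)/def2-SVP in the gas phase. The step then shows a reaction energy of -9.2 kcal/mol in electronic energy between the separate, relaxed molecules of the two sides at B3LYP-D3(BJ)/def2-TZVP//B3LYP-D3(BJ)/def2-SVP in the gas phase. With B3LYP-D3(BJ)/def2-SVP as the reference, B3LYP-D3(BJ)/def2-TZVP//B3LYP-D3(BJ)/def2-SVP gives a barrier, counted from the separated molecules, that is 5.1 kcal/mol higher, in electronic energy in the gas phase.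

Two other functionals remain, and they share one basis set. The first one has a barrier that comes to 5.8 kcal/mol in electronic energy above the separated molecules at M06-2X/6-311+G(d,p)//B3LYP-D3(BJ)/def2-SVP in the gas phase. Alongside stands a reaction energy of -16.2 kcal/mol in electronic energy between the separate, relaxed molecules of the two sides at M06-2X/6-311+G(d,p)//B3LYP-D3(BJ)/def2-SVP in the gas phase. With B3LYP-D3(BJ)/def2-SVP as the reference, M06-2X/6-311+G(d,p)//B3LYP-D3(BJ)/def2-SVP gives a barrier, counted from the separated molecules, that is 2.2 kcal/mol higher, in electronic energy in the gas phase.

The last one has a barrier that comes to 10.1 kcal/mol in electronic energy above the separated molecules at ωB97X-D/6-311+G(d,p)//B3LYP-D3(BJ)/def2-SVP in the gas phase. For the whole step it has a reaction energy of -14.4 kcal/mol in electronic energy between the separate, relaxed molecules of the two sides at ωB97X-D/6-311+G(d,p)//B3LYP-D3(BJ)/def2-SVP in the gas phase. With B3LYP-D3(BJ)/def2-SVP as the reference, ωB97X-D/6-311+G(d,p)//B3LYP-D3(BJ)/def2-SVP gives a barrier, counted from the separated molecules, that is 6.5 kcal/mol higher, in electronic energy in the gas phase.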